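Notes on a ring opening, for later use.

Bonds for `O=C[C@@H:5]1[CH:8]=[CH:3][O:9]1>>O=C/[CH:5]=[CH:8]/[CH:3]=[O:9]`: O9-C5 breaks, O9-C3 rises to a double bond, C8-C5 rises to a double bond, and C3-C8 drops to a single bond. No bond forms between atoms that were apart: each pair that ends up doubly bonded is already joined in the reactant. So the step is one break plus a reshuffle of bond orders, with no hydrogen moving and the atom count the same on both sides.

Now the reactant itself. `O=C[C@@H:5]1[CH:8]=[CH:3][O:9]1` is a four-membered ring of three carbons and one oxygen. C5 is the saturated ring carbon: it carries one hydrogen and a formyl group and is joined to O9 and C8. C8 and C3 are the two carbons of the ring double bond, each with one hydrogen, and C3 also holds O9. So O9 bridges the saturated carbon and one end of the double bond. C5 bears four different groups, so the reactant is chiral as drawn. That stereocentre is gone in `O=C/[CH:5]=[CH:8]/[CH:3]=[O:9]`, where C5 has three neighbours.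

The product is an open chain of four carbons with a carbonyl group at each end and a double bond in the middle between C5 and C8, drawn trans. The formyl group on C5 carries no labels, and none of its bonds changes. The second carbonyl group is the new one, built from C3 and O9. Drawn with curved arrows, two electron pairs move round the ring: the pair of O9-C5 goes into C8-C5, and the second pair of C3-C8 goes into O9-C3.

The transition state that the calculation finds for this opening has a carbonyl group s-cis to the forming double bond beside it. How high is the pass from ring to chain?

No structure was relaxed in a solvent: each number there rests on single points at the gas-phase geometries and is set against the gas phase; energies are electronic, at B3LYP-D3(BJ)/def2-SVP, the barrier counted from the minimum at the reactant end of the path; 0.5 kcal/mol or less counts as about the same.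

In the calculation the ring opening has a barrier of 27.0 kcal/mol in the gas phase.

Acetonitrile lowers the barrier by 0.7 kcal/mol in the conductor-like model and lowers it by 0.5 kcal/mol in SMD: the second counts as about the same as in the gas phase.

Toluene lowers the barrier by 0.3 kcal/mol in the conductor-like model and leaves it unchanged to the tenth of a kcal/mol in SMD: both count as about the same as in the gas phase.

Between the two solvents in the conductor-like model the barrier differs by 0.4 kcal/mol, which counts as about the same.

By charge is meant the IAO charge.

The labelled atoms are the ring atoms as drawn, C5, C8, C3 and O9: O9-C5 breaks, O9-C3 rises to a double bond, C8-C5 rises to a double bond, and C3-C8 drops to a single bond.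

Signs aside, the labelled atoms bear about as much charge at the transition state as at the reactant end of the path.

Take 100 steps computed alike whose labelled atoms bear about as much charge, signs aside, at the transition state: acetonitrile in the conductor-like model lowers the barrier in 48 of them, leaves it about the same in 35 and raises it in 17; this step is among the 48 with the lower barrier; in SMD acetonitrile leaves this step's barrier about the same.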